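Two molecules meet here: the furan `Br[c:2]1[cH:8][cH:9][cH:4]o1` and the enone `[CH2:1]=[CH:5]C(=O)C(F)(F)F`. In the furan, C2 carries the bromine and is bonded to the ring oxygen; C4, on the other side of that oxygen, carries a hydrogen. C8 and C9 complete the carbon chain between them. In the enone, C5 bears the trifluoroacetyl group, and C1 is the methylene end.

Which bonds must change to reach `O=C([C@@H:5]1[CH2:1][C@@H:4]2[CH:9]=[CH:8][C@@:2]1(Br)O2)C(F)(F)F`? C2-C5 forms and C4-C1 forms. C2-C8 and C9-C4 each drop to a single bond, C8-C9 rises to a double bond, and C5-C1 drops to a single bond. The reacting atoms form a ring of six at the transition state, which is endo, with the enone s-cis. The bromine-bearing carbon ends up bonded to the carbon with the acyl group.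

How high is the saddle point, and which number deserves the name of the barrier? A convention comes before any value: unless something else is named, an energy here is an electronic energy at ωB97M-V/def2-TZVP on geometries from B3LYP-D3(BJ)/def2-SVP in the gas phase, and a barrier is counted from the separated molecules. For this approach the calculation finds a 12.1 kcal/mol barrier in electronic energy above the separated molecules at ωB97M-V/def2-TZVP//B3LYP-D3(BJ)/def2-SVP in the gas phase.

What does the zero-point energy do to it? With that term included, the same saddle point has a 13.5 kcal/mol barrier in electronic energy with zero-point energy above the separated molecules at ωB97M-V/def2-TZVP//B3LYP-D3(BJ)/def2-SVP in the gas phase.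

What of the enthalpy? The enthalpy of activation is the difference in heat content between the transition state and the starting molecules, thermal terms included. Computed for this step, it is a 12.8 kcal/mol barrier in enthalpy above the separated molecules at ωB97M-V/def2-TZVP//B3LYP-D3(BJ)/def2-SVP in the gas phase.

How high is the barrier in free energy? The harmonic treatment yields a 27.0 kcal/mol barrier in free energy (harmonic, 1 atm) above the separated molecules at ωB97M-V/def2-TZVP//B3LYP-D3(BJ)/def2-SVP in the gas phase. As for the size of that step, going from electronic energy to free energy (harmonic, 1 atm) at B3LYP-D3(BJ)/def2-SVP in the gas phase raises the barrier, counted from the separated molecules, by 14.9 kcal/mol.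

Does the handling of the low modes matter? Treated after Grimme, they lead to a 27.8 kcal/mol barrier in free energy (low modes after Grimme, 1 atm) above the separated molecules at ωB97M-V/def2-TZVP//B3LYP-D3(BJ)/def2-SVP in the gas phase.

Which value belongs to the other standard state? There the saddle point stands at a 25.9 kcal/mol barrier in free energy (low modes after Grimme, 1 M) above the separated molecules at ωB97M-V/def2-TZVP//B3LYP-D3(BJ)/def2-SVP in the gas phase.

What do other levels make of the same geometries? Side by side, keeping the structures of the saddle point and of the minima on both sides as B3LYP-D3(BJ)/def2-SVP gave them, the barrier in electronic energy above the separated molecules in the gas phase is 5.8 kcal/mol at B3LYP-D3(BJ)/def2-SVP, 5.2 kcal/mol at B3LYP-D3(BJ)/6-31G(d), 11.6 kcal/mol at M06-2X/def2-TZVP and 12.1 kcal/mol at ωB97M-V/def2-TZVP. Against the geometry's own level, set against B3LYP-D3(BJ)/def2-SVP, B3LYP-D3(BJ)/6-31G(d)//B3LYP-D3(BJ)/def2-SVP moves the barrier, counted from the separated molecules, by 0.6 kcal/mol, which counts as about the same, both in electronic energy in the gas phase. For the next one, set against B3LYP-D3(BJ)/def2-SVP, M06-2X/def2-TZVP//B3LYP-D3(BJ)/def2-SVP raises the barrier, counted from the separated molecules, by 5.7 kcal/mol, both in electronic energy in the gas phase.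

What does a surrounding medium change? For toluene, going from the gas phase to the SMD (solvation model based on density) continuum model of toluene at B3LYP-D3(BJ)/def2-SVP, in electronic energy, moves the barrier, counted from the separated molecules, by 0.6 kcal/mol, which counts as about the same. For acetonitrile, going from the gas phase to the SMD (solvation model based on density) continuum model of acetonitrile at B3LYP-D3(BJ)/def2-SVP, in electronic energy, lowers the barrier, counted from the separated molecules, by 1.5 kcal/mol.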